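I start with what is drawn. The reactant is `C1COC([C@@H:5]([C:9]#[CH:8])[O:3][CH:4]=[CH2:6])O1`. C5 is a stereocentre with three groups besides its hydrogen. One is a dioxolane ring of five atoms, joined through its acetal carbon. One is the ethynyl group, C9 joined to the terminal C8. One is the oxygen O3, which carries the vinyl group C4 and C6. The product is `C1COC([CH:5]=[C:9]=[CH:8][CH2:6][CH:4]=[O:3])O1`. There the dioxolane still sits on C5, and C4 has become an aldehyde carbon.

I list the changes. C6-C8 forms. O3-C5 breaks. C4-O3 rises to a double bond. C5-C9 rises to a double bond. C6-C4 drops to a single bond. The triple bond of the alkyne ends as one of the two double bonds of an allene. The reacting atoms O3, C5, C9, C8, C6 and C4 close a ring of six atoms at the transition state.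

What would one say from the structures alone? The forecaster pictured a pericyclic shift through a single cyclic transition state, so it expected one stage with no intermediate. For the height of the climb, the forecaster reasoned that the cost would come from stretching the carbon-oxygen bond and bending the linear alkyne toward the vinyl end. It thought the alkyne would be a poorer partner than an alkene, and that this should raise the barrier somewhat. The dioxolane group was expected to matter only slightly. On position, the forecaster argued that an energy-releasing step would push the transition state toward the reactant side, but that building the ring should keep it near the middle; its guess was central. On sequence, the forecaster reasoned that the oxygen lone pair and the growing carbonyl would support a partly broken carbon-oxygen bond, so it expected the breaking to run ahead of the carbon-carbon bond making.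

Now I walk the path. I fix my conventions before anything else: what follows is electronic energy at B3LYP-D3(BJ)/def2-SVP in the gas phase wherever nothing else is named, with each barrier counted from the minimum at the reactant end of the path. Also, the charges are IAO charges and the bond orders are of Wiberg's kind, in the IAO basis.

I stop on the way up and look at the two ends of the ring, the gap from C6 to C8 and the bond from O3 to C5. In the calculation, at 25% of the stretch of the path in which the bonds change the electronic energy at B3LYP-D3(BJ)/def2-SVP in the gas phase is 20.4 kcal/mol above the minimum at the reactant end of the path, with C6-C8 at 2.36 Å (bond order 0.15), O3-C5 at 1.54 Å (0.79).

Where is the top? The transition state lies at 43% of the stretch of the path in which the bonds change. On that placement, the blind forecast that the transition state would be central does not hold: judged by how far the bond changes have come, the transition state is early.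

How high is it? The path's own summit gives a barrier in electronic energy above the minimum at the reactant end of the path at B3LYP-D3(BJ)/def2-SVP in the gas phase that comes to 24.9 kcal/mol. A second level on the same geometry gives a barrier in electronic energy above the minimum at the reactant end of the path at ωB97M-V/def2-TZVP//B3LYP-D3(BJ)/def2-SVP in the gas phase that comes to 29.2 kcal/mol. As for the height, the blind forecast of 28.0 kcal/mol for the barrier in electronic energy above the minimum at the reactant end of the path at B3LYP-D3(BJ)/def2-SVP in the gas phase came out 3.1 kcal/mol too high.

Which of the two bonds is further along there? O3-C5 and C6-C8 are about equally far along at the transition state. I check the midpoints as well: O3-C5 is half changed at 49% of the stretch of the path in which the bonds change, and C6-C8 is half changed at 51% of that stretch. Turning to the sequence: the blind forecast that O3-C5 would change before C6-C8 along the path stays open: the calculation does not settle it.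

Next I look past the summit, at the same two distances. The computed path shows that at 74% of the stretch of the path in which the bonds change the electronic energy at B3LYP-D3(BJ)/def2-SVP in the gas phase is 7.3 kcal/mol above the minimum at the reactant end of the path, with C6-C8 at 1.74 Å (bond order 0.81), O3-C5 at 2.05 Å (0.16).

One question is left, the shape of the whole path. The blind forecast that the path would run in one stage holds: the path runs in one stage.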